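The bonds to be made and broken can be read off this reaction: `C[c:10]1[n:5][n:3][cH:8][n:7][n:11]1.C[C:1]#[C:9]Br>>C[C@@:10]12[N:5]=[N:3][C@@H:8]([N:7]=[N:11]1)[C:9](Br)=[C:1]2C`.

The step drawn here, read from left to right, is a Diels-Alder reaction of an azine with an alkyne.

What are the two molecules? The azine is a six-membered ring of two carbons and four nitrogens, joined in the order C10, N5, N3, C8, N7, N11. C10 carries a methyl group and C8 carries a hydrogen. The alkyne has the triple bond C1-C9, with a methyl group on C1 and a bromine on C9.

Which bonds are made and which are broken? Two bonds form, C10-C1 and C8-C9, and each joins a ring carbon to an alkyne carbon. C10 and C8 stand opposite each other in the ring. No bond breaks in the drawing.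

What happens to the bonds already there? C1-C9 drops to a double bond. In the ring, C10-N5, C10-N11, N3-C8 and N7-C8 each drop to a single bond, while N5-N3 and N11-N7 each rise to a double bond.

What is new in the product? It is bicyclic: C10 and C8 are bridgeheads with four single bonds each, linked by three two-atom bridges, two of nitrogen and one of carbon.

In this class two molecules meet at the saddle point; level, geometries and harmonic frequencies: B3LYP-D3(BJ)/def2-SVP; ideal gases, 298.15 K, 1 atm each; barriers count from the separated molecules. To the electronic barrier are added the changes in zero-point energy and thermal enthalpy and the entropy term, which is minus the temperature times the change in entropy. For this step the calculation gives 16.4 kcal/mol in electronic energy and 31.0 kcal/mol in free energy: its correction is +14.6 kcal/mol. Taken alone the entropy term amounts to +14.2 kcal/mol; joining two freely moving molecules into one unit at the saddle point trades translation and rotation for vibration. The median of the corrections over 182 counted steps of this class is +14.5 kcal/mol; between +12.5 kcal/mol and +16.4 kcal/mol lie four of five; the step told here lies inside that range. Add 14.5 kcal/mol to a further step's electronic barrier to estimate its barrier in free energy; of the class's counted steps at least four in five lay within the margin, 2.0 kcal/mol. Here: 30.9 kcal/mol by the sum, 31.0 kcal/mol by the calculation: 0.1 kcal/mol apart, inside the margin.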